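`[Au+:4]<-1(<-[P:5](c2ccccc2)(c2ccccc2)c2ccccc2)<-[C:3](#[C:2]1C)c1c([NH2:1])ccc(Nc2ncnc3c2c(=O)cc[nH]3)c1`

We begin with what stays the same on both sides of the step: the benzene ring, the methyl on C2, the secondary amine para to N1, and the fused pyrimidine and pyridone rings at its far end. Here is the step on our board: `[Au+:4]<-1(<-[P:5](c2ccccc2)(c2ccccc2)c2ccccc2)<-[C:3](#[C:2]1C)c1c([NH2:1])ccc(Nc2ncnc3c2c(=O)cc[nH]3)c1>>[Au:4]([C:3]1=[C:2](C)[NH2+:1]c2ccc(cc21)Nc1c2c(cc[nH]c2ncn1)=O)<-[P:5](c1ccccc1)(c1ccccc1)c1ccccc1`. An arrow in the drawing shows a ligand atom that lends electrons to the metal, and arrows from neighbouring carbons stand for one side-on hold. At the start Au4 carries triphenylphosphine. Au4 also holds the alkyne C3-C2 through both of its carbons. In the drawing C2-N1 forms while Au4-C2 breaks. The step is the closure of a five-membered ring by a neighbouring heteroatom on a gold-bound alkyne. The whole holds a single positive charge, and the counterion was left out. The energies and structures are those of a neural network potential named OrbMol v2. Let us hear the forecaster out.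

The forecaster had the drawing, the kind of step, the method and a note on the starting form, but no number. The forecaster reasoned that the gold cation, sitting on the alkyne with a slight bias toward C3, drew electron density away and left C2 as the electrophilic carbon. It judged that N1 had to bring its lone pair to C2 and that the linear alkyne had to bend considerably first, so it put much of a moderate barrier down to distortion. The methyl on C2 seemed to add a little hindrance yet also to support developing positive charge there, while the secondary amino group para to N1 enriched N1 and eased the barrier somewhat. Gold was pictured slipping toward a firm sigma bond at C3 as Au4-C2 stretched steadily, and the saddle point was judged moderately late, an aniline nitrogen being a weak nucleophile and the new ring strained. The new carbon-nitrogen bond and the vinyl-gold bond counted in favour of the step, against a localised ammonium centre, lost nitrogen conjugation and the absence of any base to take a proton, and in the gas phase these were judged to nearly cancel, leaving the step slightly downhill.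

Now we read the energies. OrbMol v2 imitates ωB97M-V/def2-TZVPD, and a small network taught at this level on similar steps corrected the electronic energies. Zero-point energy is left out of the electronic energies. The scale is gas-phase electronic energy, from the starting minimum. We find a saddle point 14.4 kcal/mol above the start. The path was traced from one initial conformer. The forecast of 16.0 kcal/mol for the barrier proved 1.6 kcal/mol too high. The second minimum sits 5.8 kcal/mol below the first, and that leaves 20.2 kcal/mol for the reverse step. The guess for the end minus the start, -3.0 kcal/mol, was 2.8 kcal/mol too high.

Next we track the atoms around the alkyne. C3-C2 moves from 1.23 Å before the step to 1.26 Å at the saddle and to 1.33 Å after the step. Au4-C3 runs from 2.30 Å through 2.11 Å in the transition structure to 2.07 Å. The angle Au4-C3-C2 moves from 74° before the step to 113° at the saddle point and to 133° after the step. At the phosphine end of gold, the angle P5-Au4-C3 is 168° at the transition state and 171° after the step. Then we come to the bonds that the forecaster staked out. C2-N1 is 2.33 Å at the transition state and 1.52 Å after the step. The forecast of 1.98 Å for C2-N1 at the saddle came out 0.35 Å too short. Before the step Au4-C2 is 2.30 Å, at the saddle point 2.85 Å, after the step 3.13 Å. The guess for Au4-C2 at the saddle, 2.62 Å, ended up 0.23 Å too short.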